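Bonds to make and break in `C(CNc1ccc(S(=O)(=O)c2ccc(cc2)N)[c:4]([O-:6])c1)C.[Br:7][CH2:2]C=C>>c1cc(S(=O)(c2ccc(cc2)N)=O)[c:4](cc1NCCC)[O:6][CH2:2]C=C.[Br-:7]`: O6-C2 forms, C2-Br7 breaks. In kind, the step is a displacement of halide from an alkyl halide by an aryloxide.

Reading the drawing, for later me. O6 sits on ring carbon C4 and carries the formal negative charge of the substrate. C2 is the methylene carbon of the allyl bromide, with Br7 on one side and the vinyl group on the other. One ring carbon next to C4 bears the sulfonyl group, which links to a second ring with an amino group on it. The propylamino group stands meta to O6. In the product O6 is bonded to both C4 and C2, the ether is neutral, and the formal negative charge sits on the bromide ion.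

Open points. How long are O6-C2 and C2-Br7 in the transition state? Which of them has changed further in bond order? What does the computed order of C4-O6, the bond from O6 to the ring, look like there? Which partner gives electrons? How high is the barrier?

Lengths need a yardstick, and the calculation supplies a C2-Br7 distance of 1.97 Å at the path's start and an O6-C2 distance of 1.43 Å at the product end. Against those, the saddle point shows 2.09 Å for O6-C2 and 2.42 Å for C2-Br7 at the saddle point.

Next, the electrons. A note on terms: charges and Wiberg bond orders are from GFN2-xTB. The computed structure shows a bond order of 0.29 for O6-C2 in the transition state and a bond order of 0.49 for C2-Br7. The ring side of O6 comes in with a bond order of 1.35 for C4-O6.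

Now the direction of electron flow between the partners. The substrate has given up charge at the saddle point, and the allyl bromide has taken up charge at the saddle point.

That leaves the height.

The energies and geometries were produced by the neural network potential OrbMol v2.

Convention for the energy: the zero is the two partners' complex, in gas-phase free energy (low modes treated after Grimme, at 298 K and 1 atm), unless said otherwise.

How high, then? The calculation yields a 15.5 kcal/mol barrier. The path was traced from one starting conformer. The potential imitates ωB97M-V/def2-TZVPD.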